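`[N:4]1=[C:2](SCC1)[N:1]1[CH2:9][CH2:5][CH:7]([CH2:8][CH2:6]1)[C:3](=O)N1CCN(CC1)S(c1ccc(cc1)Br)(=O)=O`

The rings run in a chain: a bromophenyl ring sits on a sulfonyl group, the sulfonyl sits on a piperazine nitrogen, the other piperazine nitrogen carries the amide carbonyl C3, and C3 hangs on C7 of a piperidine, whose nitrogen N1 is joined through C2 to a thiazoline ring.

`[N:4]1=[C:2](SCC1)[N:1]1[CH2:9][CH2:5][CH:7]([CH2:8][CH2:6]1)[C:3](=O)N1CCN(CC1)S(c1ccc(cc1)Br)(=O)=O`

The part to watch is the piperidine, running C8-C6-N1-C9-C5-C7 around its loop. What happens here is a piperidine ring passing out of its chair. Its two substituents lie across the ring from each other, the amide on C7 and the thiazoline on N1. The source of both energies and geometries is OrbMol v2, which is a neural network potential.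

The drawing leaves several things open. Which way does the amide on C7 point at the start? What shape does the ring reach at the end of the step? Does N1 stay pyramidal or go flat along the way? How far does the thiazoline turn about N1-C2? What does the step cost?

The potential stands in for ωB97M-V with def2-TZVPD. The chair is the one in which C3 on C7 is equatorial. The two minima are a chair and a twist-boat. In the chair the sum of the three bond angles at N1 is about 350°, at the top of the barrier 353°, in the twist-boat about 360°. The twist about N1-C2 (zero when flat) is about 10° at the top of the barrier.

The scale is gas-phase electronic energy, from the starting minimum. The ring makes a climb of 7.1 kcal/mol to the saddle point. A single starting conformer stands behind the barrier. The end lies 5.1 kcal/mol above the start. The twist-boat then faces a return barrier of 2.0 kcal/mol. The step stops short of the inverted chair, which was not calculated.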